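All the forecaster could see was the drawing, the bonds that change, the level, the medium and the question asked; it could see no number from the calculation. Any chemist handed the same page would begin with the drawing: `C[C:8](=[CH2:7])[CH2:3][S@:9](C)=[N:5]C(=O)c1ccccc1Cl>>C[C:8]([CH2:7][N:5](C(=O)c1ccccc1Cl)[S:9]C)=[CH2:3]`.

As drawn, from left to right, this step is a [2,3] rearrangement of an allyl sulfilimine to an N-allyl sulfenamide.

Start at sulfur. In the reactant, S9 carries a methyl group, the allyl chain through C3, and a double bond to N5. N5 carries the ortho-chlorobenzoyl group. The chain runs from C3 to C8, which bears a methyl group, and on to C7, a terminal methylene joined to C8 by the double bond. In the product, N5 carries three groups: the acyl group, S9 and C7. S9 is left with its methyl group and its bond to N5, and C3 has become the terminal methylene. So C7-N5 forms and C3-S9 breaks. C7-C8 and S9-N5 drop to single bonds and C8-C3 rises to a double bond.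

The forecaster pictured one cyclic move, with N5 attacking C7 while C3-S9 broke and the double bond shifted along the chain. It argued that the step should run strongly downhill on the way to a neutral sulfenamide with the nitrogen lone pair shared with the carbonyl. It reasoned from the orderly shift and the strong driving force to a figure for the barrier. The forecaster concluded that this driving force and a weak carbon-sulfur bond should make the transition state early. C3-S9 was expected to be stretched only modestly at that point. C7-N5 was expected to be still long.

Now the calculation, energy first. The setting, unless another is named: electronic energy, ωB97M-V/def2-TZVP//B3LYP-D3(BJ)/def2-SVP, the gas phase, with a barrier measured from the minimum at the reactant end of the path. For this rearrangement it gives a barrier of 23.9 kcal/mol above the minimum at the reactant end of the path, in electronic energy at ωB97M-V/def2-TZVP//B3LYP-D3(BJ)/def2-SVP in the gas phase. The blind forecast of 22.0 kcal/mol for the barrier in electronic energy above the minimum at the reactant end of the path at ωB97M-V/def2-TZVP//B3LYP-D3(BJ)/def2-SVP in the gas phase came out 1.9 kcal/mol too low, which counts as a hit. Over the whole step the calculation has a reaction energy of -19.4 kcal/mol between the minima at the two ends of the path, in electronic energy at ωB97M-V/def2-TZVP//B3LYP-D3(BJ)/def2-SVP in the gas phase.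

On to the geometry, beginning with the breaking bond. The optimised structures have C3-S9 at 1.87 Å at the reactant end of the path, and next comes C3-S9 at 2.51 Å at the transition state. The forecast of 2.32 Å for C3-S9 came out 0.19 Å too short.

The forming bond has its own pair of values. The path ends with C7-N5 at 1.47 Å at the product end of the path, and back along it stands C7-N5 at 2.30 Å at the transition state. The forecast of 2.20 Å for C7-N5 came out 0.10 Å too short, which counts as a hit.

Next, the electrons. By bond order is meant the Wiberg bond order in the IAO basis, by charge the IAO charge, at B3LYP-D3(BJ)/def2-SVP. Sulfur comes in as S9 with a charge of 0.86 e at the reactant end of the path, and next comes S9 with a charge of 0.54 e at the transition state. Nitrogen has N5 with a charge of -0.69 e at the reactant end of the path, then N5 with a charge of -0.55 e at the transition state. At the carbon ends of the chain, the calculation has C3 with a charge of -0.34 e at the reactant end of the path, then C3 with a charge of -0.26 e at the transition state. The other end has C7 with a charge of -0.28 e at the reactant end of the path, then C7 with a charge of -0.20 e at the transition state.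

How far have the two main bonds come at the top of the climb? The optimised structure has C7-N5 with a bond order of 0.26 and C3-S9 with a bond order of 0.34. C7-N5 has covered 26% of the way to its product bond order, and C3-S9 has covered 61% of the way to its product bond order. What has the carbon chain between them done by then? It shows C8-C3 with a bond order of 1.42 and C7-C8 with a bond order of 1.49.

Last comes the run of events along the path. The path has a single stage, and along the path C7-N5 lags behind C3-S9. On average the two forming and breaking bonds stand at 44% of their change in bond order at the transition state. The blind forecast that the transition state would be early does not hold: this is a central transition state.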